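`CC[C:3]1=[CH:7][CH:2]=[CH:6]C1.CC(=O)OC[CH:4]=[O:9]`

Six atoms make up the ring in which the bonds change at the saddle point: C3, C7, C2, C6, O9 and C4. They belong to the reaction `CC[C:3]1=[CH:7][CH:2]=[CH:6]C1.CC(=O)OC[CH:4]=[O:9]>>CC[C@:3]12C[C@H:6]([CH:2]=[CH:7]1)[O:9][C@@H:4]2COC(C)=O`. As drawn, from left to right, this step is a hetero-Diels-Alder reaction of a diene with a heterodienophile. In `CC[C:3]1=[CH:7][CH:2]=[CH:6]C1` the ethyl group stands on C3, and the five-membered carbocycle carries two drawn double bonds, C3-C7 and C2-C6, joined through C7-C2. In `CC(=O)OC[CH:4]=[O:9]` the aldehyde carbon C4 bears the acetoxymethyl group and a double bond to O9. Two bonds form: C3-C4 forms, and C6-O9 forms. C3-C7 drops to a single bond. C2-C6 drops to a single bond. C4-O9 drops to a single bond. C7-C2 rises to a double bond. The product is `CC[C@:3]12C[C@H:6]([CH:2]=[CH:7]1)[O:9][C@@H:4]2COC(C)=O`, in which O9 stands between C4 and C6. The saddle point is endo, with acetoxymethyl as the reference group.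

The saddle point and the minima on both sides were optimised at B3LYP-D3(BJ)/def2-SVP in the gas phase, and every other level named here is a single point on those geometries. How high is the barrier at the level of the geometries, and what reaction energy goes with it? How far does each number differ at the other levels? Unless the sentence names something else, read every energy as electronic energy at B3LYP-D3(BJ)/def2-SVP in the gas phase and every barrier as measured from the separated molecules. The step has to pass a barrier that comes to 14.1 kcal/mol above the separated molecules, in electronic energy at B3LYP-D3(BJ)/def2-SVP in the gas phase. Reactants and product stand apart by a reaction energy of -11.3 kcal/mol between the separate, relaxed molecules of the two sides, in electronic energy at B3LYP-D3(BJ)/def2-SVP in the gas phase.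

The single points now follow one functional after another, and one basis set after another within each functional. The first of them assigns the step a barrier that comes to 16.4 kcal/mol above the separated molecules, in electronic energy at ωB97X-D/def2-SVP//B3LYP-D3(BJ)/def2-SVP in the gas phase. The same single point gives a reaction energy of -16.3 kcal/mol between the separate, relaxed molecules of the two sides, in electronic energy at ωB97X-D/def2-SVP//B3LYP-D3(BJ)/def2-SVP in the gas phase. Going from B3LYP-D3(BJ)/def2-SVP to ωB97X-D/def2-SVP//B3LYP-D3(BJ)/def2-SVP, in electronic energy in the gas phase, raises the barrier, counted from the separated molecules, by 2.3 kcal/mol. What becomes of these numbers when the basis set changes, at ωB97X-D/def2-TZVP? The step now has a barrier that comes to 20.2 kcal/mol above the separated molecules, in electronic energy at ωB97X-D/def2-TZVP//B3LYP-D3(BJ)/def2-SVP in the gas phase. Alongside it stands a reaction energy of -10.5 kcal/mol between the separate, relaxed molecules of the two sides, in electronic energy at ωB97X-D/def2-TZVP//B3LYP-D3(BJ)/def2-SVP in the gas phase. Going from B3LYP-D3(BJ)/def2-SVP to ωB97X-D/def2-TZVP//B3LYP-D3(BJ)/def2-SVP, in electronic energy in the gas phase, raises the barrier, counted from the separated molecules, by 6.1 kcal/mol.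

Which numbers belong to ωB97M-V/def2-TZVP, another functional in that basis set? The calculation assigns a barrier that comes to 18.1 kcal/mol above the separated molecules, in electronic energy at ωB97M-V/def2-TZVP//B3LYP-D3(BJ)/def2-SVP in the gas phase. With it comes a reaction energy of -13.3 kcal/mol between the separate, relaxed molecules of the two sides, in electronic energy at ωB97M-V/def2-TZVP//B3LYP-D3(BJ)/def2-SVP in the gas phase. Going from B3LYP-D3(BJ)/def2-SVP to ωB97M-V/def2-TZVP//B3LYP-D3(BJ)/def2-SVP, in electronic energy in the gas phase, raises the barrier, counted from the separated molecules, by 4.0 kcal/mol.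

What remains is a third functional in two basis sets, starting with M06-2X/6-311+G(d,p). This single point yields a barrier that comes to 17.4 kcal/mol above the separated molecules, in electronic energy at M06-2X/6-311+G(d,p)//B3LYP-D3(BJ)/def2-SVP in the gas phase. Its companion is a reaction energy of -13.3 kcal/mol between the separate, relaxed molecules of the two sides, in electronic energy at M06-2X/6-311+G(d,p)//B3LYP-D3(BJ)/def2-SVP in the gas phase. Going from B3LYP-D3(BJ)/def2-SVP to M06-2X/6-311+G(d,p)//B3LYP-D3(BJ)/def2-SVP, in electronic energy in the gas phase, raises the barrier, counted from the separated molecules, by 3.3 kcal/mol. And with M06-2X/def2-TZVP? The step carries a barrier that comes to 19.3 kcal/mol above the separated molecules, in electronic energy at M06-2X/def2-TZVP//B3LYP-D3(BJ)/def2-SVP in the gas phase. Beside it stands a reaction energy of -11.7 kcal/mol between the separate, relaxed molecules of the two sides, in electronic energy at M06-2X/def2-TZVP//B3LYP-D3(BJ)/def2-SVP in the gas phase. Going from B3LYP-D3(BJ)/def2-SVP to M06-2X/def2-TZVP//B3LYP-D3(BJ)/def2-SVP, in electronic energy in the gas phase, raises the barrier, counted from the separated molecules, by 5.2 kcal/mol.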